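Start with the substrate, `CO[C:5]([O:1][C@H:2](C1CCC1)[CH:8]=[CH2:9])=[CH2:4]`. C5 carries three things: a methoxy group, the oxygen O1, and a double bond to the bare methylene end C4. O1 leads across to C2, which bears one hydrogen, a cyclobutyl group and a vinyl group, and that vinyl group is C8 double-bonded to the methylene end C9. The cyclobutyl ring has four carbons and is drawn intact on both sides.

The whole reaction as drawn is `CO[C:5]([O:1][C@H:2](C1CCC1)[CH:8]=[CH2:9])=[CH2:4]>>CO[C:5](=[O:1])[CH2:4][CH2:9]/[CH:8]=[CH:2]/C1CCC1`.

Walk along the chain and the atoms run C4, C5, O1, C2, C8, C9, with a double bond at each end and the O1-C2 link in the middle. In the product `CO[C:5](=[O:1])[CH2:4][CH2:9]/[CH:8]=[CH:2]/C1CCC1` the two methylene ends of that chain are bonded to each other, and O1 has parted from C2. Count the hydrogens: C4 and C9 are methylene carbons on both sides, C2 and C8 each keep their one hydrogen, so no hydrogen moves. C5, with its methoxy group and O1 now doubly bonded to it, has become the carbonyl carbon of a methyl ester, and the two methylene groups C4 and C9 link it to C8. C8 is now double-bonded to C2, which still bears the cyclobutyl group, and that alkene is drawn trans. C2 is a stereocentre in the substrate as drawn; in the product it is an alkene carbon and the stereocentre is gone.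

At the saddle point the reacting atoms form a ring of six atoms, in the shape of a boat. How high is that pass?

Each number in a solvent rests on single points at the gas-phase geometries, in electronic energy at B3LYP-D3(BJ)/def2-SVP, and is set against the gas phase; the barrier is counted from the minimum at the reactant end of the path; up to 0.5 kcal/mol counts as about the same. The calculation finds a barrier of 19.1 kcal/mol in the gas phase. Acetonitrile lowers the barrier by 0.8 kcal/mol in the conductor-like model and lowers it by 0.6 kcal/mol in SMD. Toluene lowers the barrier by 0.4 kcal/mol in the conductor-like model and lowers it by 0.4 kcal/mol in SMD: both count as about the same as in the gas phase. In the conductor-like model the barrier comes out about the same in acetonitrile and in toluene: 0.4 kcal/mol apart. Charges are IAO charges. The labelled atoms are O1, the oxygen between C5 and C2; C5 and its methylene end C4; C2, the carbon with the cyclobutyl group; and C8 and C9 of the vinyl group; at them C4-C9 forms, O1-C2 breaks, C5-O1 rises to a double bond, C2-C8 rises to a double bond, C4-C5 drops to a single bond and C8-C9 drops to a single bond. At the transition state the labelled atoms bear about as much charge, signs aside, as at the reactant end of the path. Take 100 steps computed alike whose labelled atoms bear about as much charge, signs aside, at the transition state: acetonitrile in the conductor-like model lowers the barrier in 51 of them, leaves it about the same in 33 and raises it in 16; this step is among the 51 with the lower barrier; in SMD acetonitrile lowers this step's barrier.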